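`CC[N:9]=[N+:4]=[N-:3].C/[CH:2]=[CH:8]/[N+](=O)[O-]>>CC[N:9]1[N:4]=[N:3][C@@H:2](C)[C@@H:8]1[N+](=O)[O-]`

`CC[N:9]=[N+:4]=[N-:3].CS(=O)(=O)/[CH:8]=[CH:2]/C>>CC[N:9]1[N:4]=[N:3][C@H:2](C)[C@H:8]1S(C)(=O)=O`

As drawn, from left to right, either reaction is a 1,3-dipolar cycloaddition of an azide to an alkene.

Both reactions start from the same azide, ethyl azide: an ethyl group on N9, then the chain of three nitrogens N9, N4 and N3. The partner in each is a small alkene with a double bond between C2 and C8, and C2 carries a methyl group in both. In the nitro member, C8 carries a nitro group. In the methylsulfonyl member, C8 carries a methylsulfonyl group: sulfur bonded to C8, with two oxygens and a methyl group on the sulfur. That group on C8 is the one thing changed from member to member, and it stands directly on an atom that gains a bond. The bond changes as drawn are the same for both. N9-C8 forms and N3-C2 forms. N9-N4 drops to a single bond, and C8-C2 drops to a single bond. No atom leaves, so everything in both partners ends up in one molecule. Each product is a five-membered ring of N9, N4, N3, C2 and C8, a triazoline, with a double bond between N4 and N3, the ethyl group on N9 and the methyl group on C2. The nitro member's ring carries the nitro group on C8, and the methylsulfonyl member's ring carries the methylsulfonyl group there.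

Both members' barriers are counted from the separated molecules; no lower barrier is named where the two lie within 1.0 kcal/mol; all barriers here are electronic energies in the gas phase; no structure is optimised anew for either level: the geometries are those of B3LYP-D3(BJ)/def2-SVP.

At B3LYP-D3(BJ)/def2-SVP, the nitro member has a barrier of 10.6 kcal/mol and the methylsulfonyl member one of 7.5 kcal/mol; the methylsulfonyl member's is the lower by 3.1 kcal/mol.

At B3LYP-D3(BJ)/def2-TZVP one finds a barrier of 16.2 kcal/mol for the nitro member and of 15.3 kcal/mol for the methylsulfonyl member; with 0.9 kcal/mol between the two, the barriers are too close to call.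

The change from B3LYP-D3(BJ)/def2-SVP to B3LYP-D3(BJ)/def2-TZVP moves the nitro member's barrier by +5.6 kcal/mol and the methylsulfonyl member's by +7.8 kcal/mol: the gap (the methylsulfonyl member's barrier less the nitro member's) goes from -3.1 kcal/mol to -0.9 kcal/mol and so moves by 2.2 kcal/mol.

Taking the counted pairs of the class together, 490 pairs of 505 reactions, a single barrier moves by a median of 4.1 kcal/mol, the gap of a pair by a median of 0.5 kcal/mol, signs left aside; eight of ten gaps stay within 1.0 kcal/mol; of the 278 pairs whose gap is called at B3LYP-D3(BJ)/def2-SVP, the order at B3LYP-D3(BJ)/def2-TZVP is the same in 234, the reverse in none and too close to call in 44; this pair is among those counted.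

If a further pair of this class is in question, the gap at B3LYP-D3(BJ)/def2-SVP carries over to B3LYP-D3(BJ)/def2-TZVP as it is, within 1.0 kcal/mol in eight cases of ten; a single barrier is another matter: its median move, 4.1 kcal/mol, is at least twice the gap's, 0.5 kcal/mol; what is counted is what the change of level does to a pair's gap, not the error of either level.

This pair's gap moves by 2.2 kcal/mol, beyond the allowance of 1.0 kcal/mol; and the order that is called at B3LYP-D3(BJ)/def2-SVP cannot be called at B3LYP-D3(BJ)/def2-TZVP.

How often such an estimate holds was counted on some computed cases of the class; for further cases it may hold less often.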